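`CC(=O)[CH:6]=[N+:9]=[N-:3].C/[CH:8]=[CH:4]/C1OCCO1`

We begin with the ring of five reacting atoms, and we walk round it: C6, N9, N3, C4, C8, and from C8 back to C6. Here is the whole reaction, with those labels on it: `CC(=O)[CH:6]=[N+:9]=[N-:3].C/[CH:8]=[CH:4]/C1OCCO1>>CC(=O)[C@@H:6]1[N:9]=[N:3][C@H:4](C2OCCO2)[C@H:8]1C`. As drawn, from left to right, this step is a 1,3-dipolar cycloaddition of a diazo compound to an alkene.

Take the partner on the left. C6 carries one hydrogen and a carbonyl group with a methyl group on it. C6 is doubly bonded to N9, which bears the formal positive charge, and N9 is doubly bonded to N3, which bears the formal negative charge. Now the partner on the right. C8 and C4 share the double bond; C8 carries a methyl group, and C4 carries the dioxolane ring.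

The drawing pairs C6 with C8 and N3 with C4, and the two bonds that form are C6-C8 and N3-C4. C6-N9 drops to a single bond, and C8-C4 drops to a single bond. N9 and N3 are drawn doubly bonded on both sides of the arrow. Each of C6, C8 and C4 keeps its group in the drawn ring.

Before we walk the path, we fix what the numbers mean. What follows is electronic energy at B3LYP-D3(BJ)/def2-SVP in the gas phase, with each barrier counted from the complex of the two partners, wherever nothing else is named. Bond orders are Wiberg bond orders in the IAO basis and charges are IAO charges.

Our eye goes to the pairs C6 and C8, and N3 and C4. 1% of the way along the stretch of the path in which the bonds change, the electronic energy at B3LYP-D3(BJ)/def2-SVP in the gas phase lies 10.2 kcal/mol above the complex of the two partners; C6-C8 measures 2.64 Å (bond order 0.05), N3-C4 measures 2.58 Å (0.05).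

Where does the transition state lie? The transition state is reached at 40% of the stretch of the path in which the bonds change. How high does it stand? The calculation gives a barrier of 20.7 kcal/mol above the complex of the two partners, in electronic energy at B3LYP-D3(BJ)/def2-SVP in the gas phase. Beside it stands a barrier of 23.2 kcal/mol above the complex of the two partners, in electronic energy at ωB97M-V/def2-TZVP//B3LYP-D3(BJ)/def2-SVP in the gas phase. How far have the bond changes come at that point? Judged by how far the bond changes have come at the transition state, 35% on average (under 40% early, over 60% late), the transition state is early; the per cent of the stretch says where it lies on the way, which is another measure. The transition state is s-trans: the oxygen of the carbonyl group on C6 lies on the side of its bond to C6 away from the double bond C6-N9. The path has a single stage.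

What lengths and bond orders do C6-C8 and N3-C4 have at the next point we take? 98% of the way along the stretch of the path in which the bonds change, the electronic energy at B3LYP-D3(BJ)/def2-SVP in the gas phase lies 12.9 kcal/mol below the complex of the two partners; C6-C8 measures 1.59 Å (bond order 0.93), N3-C4 measures 1.63 Å (0.90). From the point at 98% of that stretch the energy has 10.2 kcal/mol yet to fall to the minimum at the product end of the path. The calculation assigns the step a reaction energy that comes to -23.1 kcal/mol between the minima at the two ends of the path, in electronic energy at B3LYP-D3(BJ)/def2-SVP in the gas phase. With the geometries unchanged, a better level, ωB97M-V/def2-TZVP, gives this step a reaction energy of -30.8 kcal/mol.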